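On seeing `C[C:2](O)([OH:7])[C:9](C)(C)[C:1]#N` beside its products `C[C:2](O)=[C:9](C)C` and `N#[C:1][OH:7]`, the forecaster pictured a single four-centre fragmentation. As drawn, O7 is a hydroxyl oxygen on C2, and C1 is the cyano carbon held by C9. O7-C1 forms, C9-C1 breaks, C2-O7 breaks, and C2-C9 rises to a double bond. The reacting atoms close a ring of four atoms at the transition state.

How high would such a crossing be? The forecaster reasoned that a four-centre shift should be costly because of poor overlap in the small ring. It thought that the cyano carbon would welcome the incoming oxygen, and that this polar help should bring the barrier down. The forecaster argued that the second hydroxyl group and the methyl group on C2 would support positive charge left there as O7 departs. The two methyl groups on C9 were thought to help the emerging alkene and to weaken the link to the cyano group.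

How stretched would the breaking bonds be? The forecaster expected the oxygen migration to run first and the carbon-carbon cleavage to trail. It nevertheless guessed that C9-C1 would be the more extended of the two breaking bonds at the saddle point. Where on the path would the saddle point lie? The forecaster judged that it would be central.

What has to be known first is the geometry. The optimised reactant shows a C2-O7 distance of 1.40 Å at the reactant end of the path, and the saddle point has a C2-O7 distance of 1.99 Å at the transition state. On that bond, the forecast of 1.95 Å for C2-O7 was 0.04 Å too short, which counts as a hit. The carbon-carbon bond to the cyano group comes next: the calculation starts from a C9-C1 distance of 1.48 Å at the reactant end of the path and arrives at a C9-C1 distance of 1.58 Å at the transition state. The forecast of 2.10 Å for C9-C1 was 0.52 Å too long. The new bond to oxygen completes the ring, with an O7-C1 distance of 1.57 Å against an O7-C1 distance of 1.28 Å at the product end of the path. Is this a true saddle point? The vibrational analysis returns a single imaginary frequency of 610i cm-1, and of the stretching of the three forming and breaking bonds in the imaginary mode, C9-C1 makes up 8%.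

Lengths alone do not tell how much bonding has changed. A convention is needed for that: charges are IAO charges and bond orders are Wiberg bond orders in the IAO basis, at B3LYP-D3(BJ)/def2-SVP. In these terms, C2-O7 has made 64% of its change in bond order at the transition state, and O7-C1 has made 52% of its change in bond order. For the third bond, C9-C1 has made 19% of its change in bond order. Side by side, the bond order of C9-C1 at the transition state, 0.82, is larger than that of C2-O7, 0.35. As for the sequence, along the path C9-C1 lags behind C2-O7, and along the path O7-C1 changes before C9-C1. Does the path pause anywhere? In the calculation the path runs in one stage. The measure of evenness among the changing bonds is a synchronicity of 0.71 at the transition state. Does charge move with the oxygen? C2 carries 0.42 e on C2 at the reactant end of the path and 0.39 e on C2 at the transition state, while O7 carries -0.54 e on O7 at the reactant end of the path and -0.54 e on O7 at the transition state. What remains on the geometry side is the place of the saddle point: on average the three forming and breaking bonds stand at 45% of their change in bond order. As to position, the blind forecast that the transition state would be central holds: the saddle point is central.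

Only now does the energy come into question, and it needs its terms fixed: barriers are counted from the minimum at the reactant end of the path; unless something else is named they are given in electronic energy, in the gas phase, at ωB97M-V/def2-TZVP//B3LYP-D3(BJ)/def2-SVP. What does the step cost from end to end? The computed path has a reaction energy in electronic energy between the minima at the two ends of the path at ωB97M-V/def2-TZVP//B3LYP-D3(BJ)/def2-SVP in the gas phase that comes to 28.0 kcal/mol. How much does the height depend on the functional? One functional yields a 70.6 kcal/mol barrier in electronic energy above the minimum at the reactant end of the path at B3LYP-D3(BJ)/def2-SVP in the gas phase. A second one yields a 79.8 kcal/mol barrier in electronic energy above the minimum at the reactant end of the path at M06-2X/def2-TZVP//B3LYP-D3(BJ)/def2-SVP in the gas phase. The reference value is a 76.6 kcal/mol barrier in electronic energy above the minimum at the reactant end of the path at ωB97M-V/def2-TZVP//B3LYP-D3(BJ)/def2-SVP in the gas phase. Against this height, the blind forecast of 52.0 kcal/mol for the barrier in electronic energy above the minimum at the reactant end of the path at ωB97M-V/def2-TZVP//B3LYP-D3(BJ)/def2-SVP in the gas phase was 24.6 kcal/mol too low.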